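Look at the drawing: `CC(C)[N:2]=[N+:7]=[N-:5].CS(=O)(=O)[C:3]#[N:9]>>CC(C)[n:2]1[n:7][n:5][n:9][c:3]1S(C)(=O)=O`. N2 is the azide nitrogen that carries an isopropyl group. C3 is the cyano carbon; it carries a methylsulfonyl group, and its partner in the triple bond is N9. N5 is the terminal nitrogen of the azide chain, with N7 between it and N2. Two new bonds form, N2-C3 and N5-N9. The product is a five-membered ring of four nitrogens and one carbon, with the isopropyl group and the methylsulfonyl group still in place. As drawn, from left to right, this step is a 1,3-dipolar cycloaddition of an organic azide to a cyano group.

When I plan a reaction I want one number for the barrier, and a calculation can hand me several for the same saddle point. How high is the climb from these two molecules? Which kind of energy describes that climb, and where does the count begin?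

Let me fix the ground rules: here the level is ωB97M-V/def2-TZVP//B3LYP-D3(BJ)/def2-SVP in the gas phase, energies are told in electronic energy and a barrier is measured from the separated molecules, save where something else is named. The calculation gives a barrier of 13.0 kcal/mol at ωB97M-V/def2-TZVP//B3LYP-D3(BJ)/def2-SVP in the gas phase, in electronic energy, above the separated molecules. Next on the list stands a barrier of 14.2 kcal/mol at ωB97M-V/def2-TZVP//B3LYP-D3(BJ)/def2-SVP in the gas phase, in electronic energy with zero-point energy, above the separated molecules.

The enthalpy of activation is the heat that has to be put in, at constant pressure, to bring the starting molecules up to the saddle point. For this step the figure is a barrier of 13.7 kcal/mol at ωB97M-V/def2-TZVP//B3LYP-D3(BJ)/def2-SVP in the gas phase, in enthalpy, above the separated molecules.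

Then I turn to the number a chemist tends to reach for, which is a barrier of 27.2 kcal/mol at ωB97M-V/def2-TZVP//B3LYP-D3(BJ)/def2-SVP in the gas phase, in free energy (harmonic, 1 atm), above the separated molecules. A different treatment of the low modes brings a barrier of 27.9 kcal/mol at ωB97M-V/def2-TZVP//B3LYP-D3(BJ)/def2-SVP in the gas phase, in free energy (low modes after Grimme, 1 atm), above the separated molecules. The choice of standard state comes last, with a barrier of 25.3 kcal/mol at ωB97M-V/def2-TZVP//B3LYP-D3(BJ)/def2-SVP in the gas phase, in free energy (harmonic, 1 M), above the separated molecules on one treatment and a barrier of 26.0 kcal/mol at ωB97M-V/def2-TZVP//B3LYP-D3(BJ)/def2-SVP in the gas phase, in free energy (low modes after Grimme, 1 M), above the separated molecules on the other.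

All of that starts from two molecules apart. The two partners also form a complex, and the count can begin there instead. From that starting point the calculation has a barrier of 18.5 kcal/mol at ωB97M-V/def2-TZVP//B3LYP-D3(BJ)/def2-SVP in the gas phase, in electronic energy, above the complex of the two partners. The free-energy count gives a barrier of 21.0 kcal/mol at ωB97M-V/def2-TZVP//B3LYP-D3(BJ)/def2-SVP in the gas phase, in free energy (harmonic, 1 atm), above the complex of the two partners, and the other treatment of the low modes gives a barrier of 20.1 kcal/mol at ωB97M-V/def2-TZVP//B3LYP-D3(BJ)/def2-SVP in the gas phase, in free energy (low modes after Grimme, 1 atm), above the complex of the two partners.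

How far apart do the two starting points lie? Counted from the complex of the two partners the barrier in electronic energy at B3LYP-D3(BJ)/def2-SVP in the gas phase is 9.9 kcal/mol higher than counted from the separated molecules. One caution: in a basis of this size each partner borrows the other's basis functions once the two are close, which lowers the complex and the transition state by a few kcal/mol against the separated molecules (basis-set superposition).

Where does the step lead?

The step shows a reaction energy of -35.5 kcal/mol at B3LYP-D3(BJ)/def2-SVP in the gas phase, in electronic energy, between the minima at the two ends of the path.

The step shows a reaction energy of -38.2 kcal/mol at ωB97M-V/def2-TZVP//B3LYP-D3(BJ)/def2-SVP in the gas phase, in electronic energy, between the minima at the two ends of the path.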